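Question: which bonds change in `C[S@@:7](=[O:4])[C@:2](C)(C=O)[CH3:9]>>C[S:7][OH:4].C[C:2](C=O)=[CH2:9]`, and what margin belongs on its barrier?

As drawn, from left to right, this step is a sulfoxide syn elimination.

The sulfur atom S7 carries a methyl group and the oxygen O4, and it is bonded to C2. Besides S7, C2 carries a formyl group, a methyl group and the labelled methyl carbon C9, which bears H9 among its three hydrogens. The reactant is a sulfoxide and an aldehyde in one molecule. In the step, H9 passes from C9 to O4: H9-C9 breaks and H9-O4 forms. C2-S7 breaks as well, and two molecules result. C9-C2 rises to a double bond, and S7-O4 drops to a single bond. One product is methanesulfenic acid, with the methyl group and O4 on S7 and the former H9 on O4. The other is methacrolein, with the formyl group and the methyl group on C2 and a methylene end at C9.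

The barriers told here are electronic energies, all at B3LYP-D3(BJ)/def2-SVP; the zero of every barrier is the reactant at its lowest located minimum; every structure stays as optimised in the gas phase; a solvent model changes the energy alone. From the gas phase to a conductor-like polarizable continuum model of acetonitrile this step's barrier goes from 15.5 kcal/mol to 17.7 kcal/mol: the change of medium shifts the barrier by +2.2 kcal/mol. Among the steps counted for the class, 106 in all, eight of ten shifts lie from +0.8 kcal/mol to +3.0 kcal/mol, around a median of +2.0 kcal/mol; this step is one of the counted; it lies within that span. Turning to a further step of this class, the class's rule gives that step's barrier in the conductor-like model of acetonitrile as the one in the gas phase plus 2.0 kcal/mol, plus or minus 1.2 kcal/mol, the span's greatest distance from the median; what the margin covers is the shift's spread among the counted steps, not a model's error; with 1.2 kcal/mol of margin on 2.0 kcal/mol, eight cases of ten share the sign of the shift, while its size runs from +0.8 kcal/mol to +3.0 kcal/mol. For the step at hand, 15.5 kcal/mol plus 2.0 kcal/mol gives 17.5 kcal/mol, while the conductor-like model of acetonitrile gives 17.7 kcal/mol, and that leaves 0.2 kcal/mol, inside the margin; the barrier in the gas phase, left as it is, lies 2.2 kcal/mol from the value computed in the conductor-like model of acetonitrile. B3LYP-D3(BJ)/def2-SVP puts this step's gas-phase barrier too low: on the same geometries ωB97M-V/def2-TZVP gives 31.1 kcal/mol.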